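I read the drawing. Here is the ethyl member: `CC(C)(C)[N+:6](=[CH2:4])[O-:2].CC[C:1]#[CH:8]>>CC[C:1]1=[CH:8][O:2][N:6](C(C)(C)C)[CH2:4]1`. The nitrone `[CH2:4]=[N+:6]([O-:2])C(C)(C)C` has a tert-butyl group on N6, a formal plus charge on N6 and a formal minus charge on O2. C4 is a bare methylene end. The alkyne `[CH:8]#[C:1]CC` has a hydrogen on C8 and the ethyl group on C1. Two bonds form, C4-C1 and O2-C8. C4-N6 drops to a single bond, and the triple bond C1-C8 ends up drawn double. The product `CCC1=CON(C(C)(C)C)C1` has a five-membered ring with the ethyl group on its double bond.

Now the one change. The partner becomes `[CH:8]#[C:1]COC`, with a methoxymethyl group on C1 in place of the ethyl group. The change sits directly on an atom that takes a new bond. Both groups reach C1 through a methylene. The ether oxygen stands one carbon away from C1.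

What would that do? The forecaster reasoned that neither group is conjugated with the triple bond. It expected the ethyl group to raise the alkyne's empty orbital slightly. The forecaster argued that the ether oxygen would pull electron density from the triple bond and lower that orbital. C1 should then be a bit more electrophilic toward C4. The forecaster expected the methoxymethyl member to have the lower barrier, and it guessed a figure for the gap.

What follows is electronic energy at ωB97M-V/def2-TZVP on geometries from B3LYP-D3(BJ)/def2-SVP in the gas phase, with each barrier counted from the separated molecules, wherever nothing else is named. On the order of the two barriers, the blind forecast that the methoxymethyl member would have the lower barrier holds: the barrier in electronic energy above the separated molecules at ωB97M-V/def2-TZVP//B3LYP-D3(BJ)/def2-SVP in the gas phase for the ethyl member, 15.3 kcal/mol, is higher than that for the methoxymethyl member, 12.2 kcal/mol. The blind forecast of 0.8 kcal/mol for the gap by which the methoxymethyl member would lie below the other, both barriers taken in electronic energy above the separated molecules at ωB97M-V/def2-TZVP//B3LYP-D3(BJ)/def2-SVP in the gas phase, came out 2.3 kcal/mol too small.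

I commit to the plain difference. In the calculation, the barrier in electronic energy above the separated molecules at ωB97M-V/def2-TZVP//B3LYP-D3(BJ)/def2-SVP in the gas phase of the ethyl member lies 3.1 kcal/mol above that of the methoxymethyl member.

Next, the transition states. The reacting atoms form a ring of five atoms in each member. C1 carries the change, and I ask about C4-C1, then about O2-C8. By bond order is meant the Wiberg bond order in the IAO basis, at B3LYP-D3(BJ)/def2-SVP. Both distances and the progress of both bonds come in one comparison: the two members are about the same in the C4-C1 distance, the O2-C8 distance, the mean share of their change in bond order that the two forming bonds have made and the synchronicity, all at the transition state. Within the methoxymethyl member, I check the balance: C4-C1 and O2-C8 are about equally far along at the transition state of the methoxymethyl member. On the position along the path, the transition state is early in both members.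

Where does the step end? I go to the products of the two reactions: the reaction energy in electronic energy between the separate, relaxed molecules of the two sides at ωB97M-V/def2-TZVP//B3LYP-D3(BJ)/def2-SVP in the gas phase for the methoxymethyl member, -51.3 kcal/mol, is lower than that for the ethyl member, -47.6 kcal/mol.

Last I go back to the barriers, now on the geometry's own footing: the barrier in electronic energy above the separated molecules at B3LYP-D3(BJ)/def2-SVP in the gas phase for the ethyl member, 10.2 kcal/mol, is higher than that for the methoxymethyl member, 6.6 kcal/mol.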